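`COC[C:9](=[O:6])[C@H:4](C)[Si:5](C)(C)C`

Look at what sits on the reacting atoms before you think about anything else. C9 is a carbonyl carbon, doubly bonded to O6, and it carries a methoxymethyl group. Its neighbour C4 carries a methyl group, one hydrogen and a trimethylsilyl group, joined through Si5. Here is the step as drawn: `COC[C:9](=[O:6])[C@H:4](C)[Si:5](C)(C)C>>COC/[C:9]([O:6][Si:5](C)(C)C)=[CH:4]/C`. The step drawn here, read from left to right, is a 1,3-shift of a silyl group from carbon to oxygen.

What can you read off the two sides? On the right Si5 sits on O6, and it still has its three methyl groups. C4 keeps its methyl group and its hydrogen, and C9 keeps the methoxymethyl group. So Si5-O6 forms and Si5-C4 breaks. C4-C9 rises to a double bond, and C9-O6 drops to a single bond.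

What would you guess from the structures alone? The forecaster reasoned that silicon could widen its coordination. The forecaster reasoned that O6 could begin to bind Si5 while Si5-C4 stayed largely intact, so that Si5-O6 should change ahead of Si5-C4. The forecaster argued that a strong silicon-oxygen bond replacing a weaker silicon-carbon bond should make the step exothermic, and that the transition state should therefore come early. It expected the whole change to run in one concerted stage. The forecaster guessed a figure for the barrier as well.

Now walk along the path with the calculation. Energies are given in electronic energy at B3LYP-D3(BJ)/def2-SVP in the gas phase, unless something else is named, and a barrier is counted from the minimum at the reactant end of the path. By bond order is meant the Wiberg bond order in the IAO basis, by charge the IAO charge.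

Where does the transition state lie? The transition state lies at 48% of the stretch of the path in which the bonds change. Keep your eye on Si5 there: at 48% of the stretch of the path in which the bonds change the electronic energy at B3LYP-D3(BJ)/def2-SVP in the gas phase is 37.6 kcal/mol above the minimum at the reactant end of the path, with Si5-O6 at 2.02 Å (bond order 0.36), Si5-C4 at 2.33 Å (0.34).

How high is the climb? The calculation finds a barrier of 33.6 kcal/mol in electronic energy above the minimum at the reactant end of the path at ωB97M-V/def2-TZVP//B3LYP-D3(BJ)/def2-SVP in the gas phase. The path's own profile has a barrier of 37.6 kcal/mol in electronic energy above the minimum at the reactant end of the path at B3LYP-D3(BJ)/def2-SVP in the gas phase. The blind forecast of 30.0 kcal/mol for the barrier in electronic energy above the minimum at the reactant end of the path at B3LYP-D3(BJ)/def2-SVP in the gas phase was 7.6 kcal/mol too low.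

As for the position of the saddle point, the blind forecast that the transition state would be early does not hold: judged by how far the bond changes have come at the transition state, 52% on average (under 40% early, over 60% late), the transition state is central; the per cent of the stretch says where it lies on the way, which is another measure.

Do Si5-O6 and Si5-C4 change together or one after the other? The blind forecast that Si5-O6 would change before Si5-C4 along the path stays open: the calculation does not settle it. The forecast that the path would run in one stage holds: the path runs in one stage.

Next, look again at Si5: at 97% of the stretch of the path in which the bonds change the electronic energy at B3LYP-D3(BJ)/def2-SVP in the gas phase is 13.5 kcal/mol above the minimum at the reactant end of the path, with Si5-O6 at 1.75 Å (bond order 0.68), Si5-C4 at 2.88 Å (0.02). The point at 97% of that stretch is not the path's end: its energy stands 22.6 kcal/mol above the minimum at the product end of the path. The step comes with a -9.1 kcal/mol reaction energy in electronic energy between the minima at the two ends of the path at B3LYP-D3(BJ)/def2-SVP in the gas phase.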